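Look at the groups around the reacting atoms in this reaction: `CN(C)C(=O)[C:9]1([Se@@:3](C)=[O:7])CCC[CH2:1]1>>CN(C)C(=O)[C:9]1=[CH:1]CCC1.C[Se:3][OH:7]`. The step drawn here, read from left to right, is a selenoxide syn elimination. What do you see at C9? It is a carbon of a five-membered ring, it bears no hydrogen, and it carries both the dimethylamide group, joined through its carbonyl carbon, and the selenium atom Se3. And on the selenium? Se3 bears a methyl group and the oxygen O7, drawn with a double bond. Bonded to C9 in the ring is C1, a methylene carbon, and one of its two hydrogens is named H1. Which bonds change? The bond H1-C1 breaks and H1-O7 forms, so H1 ends up on the oxygen. C9-Se3 breaks, Se3-O7 drops to a single bond, and C1-C9 rises to a double bond. What is new on the right? The five-membered ring now has that double bond, with the dimethylamide group on C9 and a single hydrogen on C1. The second product is a small molecule in which Se3 bears the methyl group and O7, and O7 bears the former H1. Electronic energies in the gas phase, barriers from the reactant at its lowest located minimum; both levels on geometries from B3LYP-D3(BJ)/def2-SVP. This step's barrier is 30.7 kcal/mol at M06-2X/def2-TZVP and 31.0 kcal/mol at ωB97M-V/def2-TZVP: it moves by +0.3 kcal/mol. In its class 151 steps are computed alike, median move +0.7 kcal/mol; the middle eight tenths reach from +0.4 kcal/mol to +1.1 kcal/mol: this step lies under the lower end of that span. Take what M06-2X/def2-TZVP gives for the barrier of a next step computed alike, add the class's median, and the result estimates the ωB97M-V/def2-TZVP barrier within an allowance of 0.4 kcal/mol: for eight of ten or more of the counted steps the allowance was enough. Before anything is added, this step's two barriers stand 0.3 kcal/mol apart; the median puts the sum at 31.4 kcal/mol, a distance of 0.4 kcal/mol: within the allowance; for this one step adding the median widens the miss; that allowance is the span's longer side from the median: a step can lie beyond the end nearer the median and within the allowance. This step is one of the 151 steps counted.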